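How does this four-membered ketone come apart, and how high is its barrier?

Let us start from the drawing, with the reacting carbons labelled: `N#Cc1cccc([C@@H:3]2[CH2:2][C:8](=O)[CH2:4]2)c1>>N#Cc1cccc([CH:3]=[CH2:4])c1.O=[C:8]=[CH2:2]`. C3 carries an aryl group and one hydrogen. That aryl group is a benzene ring with a cyano group meta to C3, and no atom of the cyano group bears a label. C2 and C4 are the two methylene groups next to C3, each bonded to it. C8 is the carbonyl carbon, bonded to both methylene carbons and to oxygen. The ketone's ring has four carbons, and the aryl group stands on the ring carbon opposite the carbonyl carbon.

Now go through the right side of the arrow atom by atom. There stands `[CH2:4]=[CH:3]c1cccc(C#N)c1`, where C3 still holds the aryl group and is doubly bonded to C4. Beside it stands ketene, `[CH2:2]=[C:8]=O`, where C2 is doubly bonded to C8 and C8 still holds its oxygen. What has to happen to get there? C3 has to part from C2, and C8 has to part from C4, so C2-C3 breaks and C4-C8 breaks. These two bonds lie on opposite sides of the ring, so the ring is cut across into two fragments of two carbons each: C3 with C4, and C2 with C8. The other two ring bonds stay in place and change in kind: C2-C8 rises to a double bond, and C3-C4 rises to a double bond. The bookkeeping is short: two bonds break, no atom is added or lost, and one molecule becomes two. C3 starts with three carbon neighbours and ends with two. The methylene carbon C4 becomes the end of the vinyl group on the benzene ring, and the methylene carbon C2 becomes the end of the ketene.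

Energies are electronic, at B3LYP-D3(BJ)/def2-SVP; the barrier is counted from the minimum at the reactant end of the path; each number in a solvent rests on single points at the gas-phase geometries and is set against the gas phase; 0.5 kcal/mol or less counts as about the same. For this cleavage of the ring the calculation finds a barrier of 40.7 kcal/mol in the gas phase. Acetonitrile lowers the barrier by 1.8 kcal/mol in the conductor-like model and lowers it by 0.7 kcal/mol in SMD. Toluene lowers the barrier by 0.9 kcal/mol in the conductor-like model and raises it by 0.6 kcal/mol in SMD. In the conductor-like model the barrier comes out 0.9 kcal/mol lower in acetonitrile than in toluene. The hydrogen on C3 stays on C3 on both sides of the arrow. The charges are IAO charges. The labelled atoms are the four ring carbons as drawn, C2, C3, C4 and C8, and at them C2-C3 and C4-C8 break, and C2-C8 and C3-C4 rise to double bonds. Signs aside, the labelled atoms bear about as much charge at the transition state as at the reactant end of the path. Of every 100 steps computed alike whose labelled atoms bear about as much charge, signs aside, at the transition state, acetonitrile in the conductor-like model lowers the barrier in 51, leaves it about the same in 33 and raises it in 16: this step is one of the 51 with the lower barrier; in SMD acetonitrile lowers this step's barrier.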